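Let us begin with what we have on the board: `[CH2:9]=[S:6].C[C:4](=[O:3])[O:8][OH:1]>>[CH2:9]=[S:6]=[O:1].C[C:4]([OH:3])=[O:8]`. S6 stands at one end of a double bond, and the other end is the methylene carbon C9. On the other molecule, C4 carries a methyl group, the carbonyl oxygen O3 and the peroxide oxygen O8. O8 is joined to O1, and O1 bears H1. Comparing the two sides, S6-O1 forms and H1-O3 forms, while O1-H1 breaks and O1-O8 breaks. As drawn, O8-C4 rises to a double bond and C4-O3 drops to a single bond.

As drawn, from left to right, this step is an oxidation of a thiocarbonyl compound at sulfur to a sulfine (a thiocarbonyl oxide) by a peracid.

What would one expect from these structures alone? The forecaster reasoned that S6 would attack O1 with its lone pair as O1-O8 stretched, and that H1 would shift onto O3 in the same motion. It reasoned that this coupling should keep the charge separation small and the barrier modest. The forecaster pictured the sulfur as a soft and polarizable nucleophile, and it thought that attack on the peroxide oxygen should be easier than for a plain alkene. The forecaster argued that a weak oxygen-oxygen bond would give way to a strong sulfur-oxygen bond, and that the proton would end up in a stable acid. The forecaster expected a strongly exothermic step.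

Before any figure goes on the board, we fix what the figure means: what follows is electronic energy at ωB97M-V/def2-TZVP on geometries from B3LYP-D3(BJ)/def2-SVP in the gas phase, with each barrier counted from the separated molecules, wherever nothing else is named. How high does the saddle point stand? We find a barrier that comes to 19.9 kcal/mol in electronic energy above the separated molecules at ωB97M-V/def2-TZVP//B3LYP-D3(BJ)/def2-SVP in the gas phase. The blind forecast of 13.0 kcal/mol for the barrier in electronic energy above the separated molecules at ωB97M-V/def2-TZVP//B3LYP-D3(BJ)/def2-SVP in the gas phase proved 6.9 kcal/mol too low.

Now we hold the geometries still and change only the method. With the saddle point and the minima on both sides kept as optimised at B3LYP-D3(BJ)/def2-SVP, the barrier in electronic energy above the separated molecules in the gas phase comes to 9.7 kcal/mol at B3LYP-D3(BJ)/def2-SVP, 9.8 kcal/mol at B3LYP-D3(BJ)/6-31G(d), 21.8 kcal/mol at M06-2X/6-311+G(d,p), 19.3 kcal/mol at ωB97X-D/def2-TZVP and 19.9 kcal/mol at ωB97M-V/def2-TZVP. We can also read each method as a shift from the level that supplied the geometries. We begin with the same functional in a second basis set: set against B3LYP-D3(BJ)/def2-SVP, B3LYP-D3(BJ)/6-31G(d)//B3LYP-D3(BJ)/def2-SVP moves the barrier, counted from the separated molecules, by 0.1 kcal/mol: the two values count as about the same; both barriers are in electronic energy in the gas phase. Next on the board, set against B3LYP-D3(BJ)/def2-SVP, M06-2X/6-311+G(d,p)//B3LYP-D3(BJ)/def2-SVP raises the barrier, counted from the separated molecules, by 12.1 kcal/mol; both barriers are in electronic energy in the gas phase. A third comparison closes the set: set against B3LYP-D3(BJ)/def2-SVP, ωB97X-D/def2-TZVP//B3LYP-D3(BJ)/def2-SVP raises the barrier, counted from the separated molecules, by 9.6 kcal/mol; both barriers are in electronic energy in the gas phase.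

Last, we keep one method and change the surroundings, with two continuum treatments for each of two solvents. For the first solvent, going from the gas phase to a conductor-like polarizable continuum model of acetonitrile at B3LYP-D3(BJ)/def2-SVP, in electronic energy, lowers the barrier, counted from the separated molecules, by 2.5 kcal/mol. Its second treatment gives a further entry: going from the gas phase to the SMD (solvation model based on density) continuum model of acetonitrile at B3LYP-D3(BJ)/def2-SVP, in electronic energy, moves the barrier, counted from the separated molecules, by 0.7 kcal/mol: the two values count as about the same. Moving to the other solvent, going from the gas phase to a conductor-like polarizable continuum model of toluene at B3LYP-D3(BJ)/def2-SVP, in electronic energy, lowers the barrier, counted from the separated molecules, by 1.2 kcal/mol. We write its second treatment beside that: going from the gas phase to the SMD (solvation model based on density) continuum model of toluene at B3LYP-D3(BJ)/def2-SVP, in electronic energy, moves the barrier, counted from the separated molecules, by 0.1 kcal/mol: the two values count as about the same.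

Where does the step lead? The step carries a reaction energy that comes to -59.1 kcal/mol in electronic energy between the minima at the two ends of the path at ωB97M-V/def2-TZVP//B3LYP-D3(BJ)/def2-SVP in the gas phase. It also carries a reaction energy that comes to -48.4 kcal/mol in electronic energy between the minima at the two ends of the path at B3LYP-D3(BJ)/def2-SVP in the gas phase. We add a reaction energy that comes to -53.4 kcal/mol in electronic energy between the separate, relaxed molecules of the two sides at ωB97M-V/def2-TZVP//B3LYP-D3(BJ)/def2-SVP in the gas phase. The blind forecast of -60.0 kcal/mol for the reaction energy in electronic energy between the separate, relaxed molecules of the two sides at ωB97M-V/def2-TZVP//B3LYP-D3(BJ)/def2-SVP in the gas phase proved 6.6 kcal/mol too low.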